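The answer opens with the drawing, `COc1cc2[nH][c:1]([CH3:3])[c:8](-[c:10]3[c:2]([F:5])c(F)c(OC)c[cH:4]3)[c:9](=[O:6])c2cc1Cl`. Take the methoxy group on the fused ring system as the end of the walk. Its oxygen sits on a carbon of a benzene ring, and the next carbon along carries a chlorine. That benzene ring shares an edge with a second six-membered ring, and this second ring holds a nitrogen that keeps its hydrogen. Going round from that nitrogen, the walk passes C1 and arrives at C8, the ring carbon that carries the aryl group. The aryl ring is joined to the fused system only through the single bond C8-C10. From C10 that ring runs through C2, then a carbon with a further fluorine, then a carbon with a methoxy group, then a carbon with a hydrogen, then C4, and back to C10. No other part of the drawing takes part in the motion. The step is the passage of two joined aromatic rings through a common plane. Around C8-C10, C1 bears a methyl group, C9 bears a carbonyl oxygen, C2 bears a fluorine and C4 bears a hydrogen. The source of both energies and geometries is OrbMol v2 (a neural network potential).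

The drawing fixes the bonds and leaves the shape open. Which atoms face which as the aryl ring goes through the plane of the fused system? How far apart do the ring planes stand at each stage? Which atoms come nearest during the passage? What happens to the C8-C10 bond and to the angle at C10? What energy does the turn cost, and do start and end differ?

Take the passage first. At the top of the barrier C1 faces C4 and C9 faces C2. The angle between the two ring planes reads 5° at the top of the barrier, against about 70° in the starting form and about 70° in the final form. At the top of the barrier the torsion angle C1-C8-C10-C2 comes to 176°. Where C1 passes C4, the nearest approach is H3···H4 at 2.03 Å. Where C9 passes C2, the nearest approach is O6···F5 at 2.44 Å. At the top of the barrier C8-C10 measures 1.49 Å; it is 1.48 Å in the starting form and 1.48 Å in the final form. The angle C8-C10-C4 moves from 123° in the starting form to 121° at the top of the barrier and to 123° in the final form.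

The energies come last. Gas-phase electronic energy is meant, measured from the first minimum, unless noted. The turn costs a 21.5 kcal/mol barrier in electronic energy and a barrier of 23.2 kcal/mol in free energy at 298 K, Grimme's treatment of low modes. One starting conformer stands behind the barrier. End minus start is 0.2 kcal/mol in electronic energy, too little to call one the lower. The potential approximates ωB97M-V/def2-TZVPD. The free energy of the step at 298 K comes to 0.1 kcal/mol. A second flat form, C1 beside C2, was left out.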